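`COC(=O)[CH-:6][S@@+:3](C)[CH2:5][C:7](c1ncco1)=[CH2:1]`

Bonds to make and break: C1-C6 and C5-S3, in `COC(=O)[CH-:6][S@@+:3](C)[CH2:5][C:7](c1ncco1)=[CH2:1]>>COC(=O)[C@H:6]([CH2:1][C:7](c1ncco1)=[CH2:5])[S:3]C`. The step drawn here, read from left to right, is a [2,3]-sigmatropic rearrangement of an allylic sulfonium or ammonium ylide. Note to self, start with the reactant. It is one neutral molecule with two formal charges side by side: S3 is the positive centre, and C6, bonded directly to it, is the negative one. C6 bears one hydrogen and a methyl ester group. S3 has three carbon neighbours, namely C6, a methyl group and the methylene carbon C5, and it is drawn as a stereocentre. From C5 the chain runs to C7. C7 carries an oxazole ring, attached through the ring carbon between nitrogen and oxygen, and a double bond to the terminal methylene C1. Counted along the chain, the reacting atoms run C6, S3, C5, C7, C1, and the two ends of that run are the atoms that have to join. C1-C6 forms, and C5-S3 breaks. C7-C5 rises to a double bond, and C1-C7 drops to a single bond. The product carries no formal charges. Its new carbon-carbon bond makes C1 a methylene link, and C6 is now a stereocentre bearing hydrogen, the ester group, S3 and C1. S3 is a neutral sulfide sulfur with two carbon neighbours, C6 and its methyl group. C5 is now the terminal methylene of the new double bond on C7. Counted from the reactant at its lowest located minimum: electronic energies, gas phase, geometries from B3LYP-D3(BJ)/def2-SVP throughout. At B3LYP/def2-SVP this step's barrier is 5.5 kcal/mol, at B3LYP-D3(BJ)/def2-SVP 4.2 kcal/mol: a move by -1.3 kcal/mol. Computed alike, 67 steps of its class show a median move of -0.6 kcal/mol; eight of ten are found in the span from -1.4 kcal/mol to +0.2 kcal/mol: this step lies inside that span. The class moves by -0.6 kcal/mol in the median, by less than its allowance; on a single step the median may help or not; on a next step computed alike the B3LYP/def2-SVP barrier and the class's median together estimate the barrier that B3LYP-D3(BJ)/def2-SVP would give, allowance 0.8 kcal/mol: eight of ten or more of the steps counted came within the allowance. The bare distance between this step's two barriers is 1.3 kcal/mol; after the median is added the sum, 4.9 kcal/mol, stands 0.7 kcal/mol away, within the allowance. This step is one of the 67 steps counted.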